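Start at the reactant end of the path and keep the whole drawing in front of you: `N#Cc1ccc([C:6]#[N+:3][S-:7])cc1.CS[CH:4]=[CH2:9]>>CS[C@@H:4]1[S:7][N:3]=[C:6](c2ccc(C#N)cc2)[CH2:9]1`. As drawn, from left to right, this step is a 1,3-dipolar cycloaddition of a nitrile sulfide to an alkene. Take the first partner, `N#Cc1ccc([C:6]#[N+:3][S-:7])cc1`. You will see a benzene ring with a cyano group on one side and, opposite it, the chain that reacts: C6 is attached to the ring, C6 is joined to N3 by a triple bond, and N3 is joined to S7. Formal charges are drawn on that chain, plus on N3 and minus on S7. Now the second partner, `CS[CH:4]=[CH2:9]`. Here C4 carries the sulfur of the methylthio group, and C4 is joined by a double bond to C9, the methylene end.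

The product side of the drawing holds a five-membered ring of three carbons, one nitrogen and one sulfur. Walk round it and you meet C4, S7, N3, C6 and C9, and then C4 again. Two bonds form: C6-C9 and S7-C4. C9-C4 drops to a single bond, and C6-N3 is drawn as a double bond on that side. The methylthio group still sits on C4, and the ring with the cyano group still sits on C6.

Fix your terms now. What follows is electronic energy at B3LYP-D3(BJ)/def2-SVP in the gas phase wherever nothing else is named, with each barrier counted from the complex of the two partners. Bond orders are Wiberg bond orders in the IAO basis.

Follow the path with your eye on C6-C9 and S7-C4: in the calculation, 24% into the stretch of the path in which the bonds change, the electronic energy at B3LYP-D3(BJ)/def2-SVP in the gas phase stands at 10.9 kcal/mol above the complex of the two partners; C6-C9 is 2.27 Å long (bond order 0.25), S7-C4 is 3.05 Å long (0.15). Where does the transition state lie? The transition state lies at 27% of the stretch of the path in which the bonds change. Judged by how far the bond changes have come, the transition state is early. How high is that saddle point? The calculation gives a barrier in electronic energy above the complex of the two partners at B3LYP-D3(BJ)/def2-SVP in the gas phase that comes to 11.0 kcal/mol. Next to that stands a barrier in electronic energy above the complex of the two partners at ωB97M-V/def2-TZVP//B3LYP-D3(BJ)/def2-SVP in the gas phase that comes to 14.6 kcal/mol.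

Do C6-C9 and S7-C4 change together, or one after the other? Along the path C6-C9 changes before S7-C4. Where along the stretch does each of them reach the middle of its change? C6-C9 reaches half of its change at 38% of the stretch of the path in which the bonds change, and S7-C4 reaches half of its change at 55% of that stretch. The path has a single stage.

Go on along the path and stay with S7-C4 and C6-C9: on the computed path, 73% into the stretch of the path in which the bonds change, the electronic energy at B3LYP-D3(BJ)/def2-SVP in the gas phase stands at 13.9 kcal/mol below the complex of the two partners; C6-C9 is 1.57 Å long (bond order 0.93), S7-C4 is 2.49 Å long (0.64). The point at 73% of that stretch is not the path's end: its energy stands 22.1 kcal/mol above the minimum at the product end of the path. The calculation finds a -36.0 kcal/mol reaction energy in electronic energy between the minima at the two ends of the path at B3LYP-D3(BJ)/def2-SVP in the gas phase. With the geometries unchanged, a better level, ωB97M-V/def2-TZVP, gives this step a reaction energy of -46.2 kcal/mol.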